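`FC(F)(F)[C:7]#[N+:3][O-:1].C/[N:9]=[CH:4]/CC(F)F`

What does swapping the hydrogen on C7 for a trifluoromethyl group do to this reaction?

Begin with what stays the same. In both reactions the molecule `C/[N:9]=[CH:4]/CC(F)F` takes part, with a methyl group on N9, a double bond from N9 to C4, and a two-carbon chain on C4 that ends in two fluorines. The other molecule in both is a chain of three atoms, C7, N3 and O1, with a triple bond from C7 to N3, a formal plus charge on N3 and a formal minus charge on O1. Drawn for the trifluoromethyl member, the reaction is `FC(F)(F)[C:7]#[N+:3][O-:1].C/[N:9]=[CH:4]/CC(F)F>>C[N:9]1[C:7](C(F)(F)F)=[N:3][O:1][C@@H:4]1CC(F)F`. Two bonds form, C7-N9 and O1-C4, and the product holds a five-membered ring of C7, N3, O1, C4 and N9. N9-C4 drops to a single bond, and C7-N3 ends up drawn as a double bond.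

Now the one difference. The trifluoromethyl member starts from `FC(F)(F)[C:7]#[N+:3][O-:1]`, the hydrogen member from `[CH:7]#[N+:3][O-:1]`. The varied group sits directly on C7, an atom that gains a bond. What does the group do to the barrier? And what differs at the transition state?

The setting, unless another is named: electronic energy, ωB97M-V/def2-TZVP//B3LYP-D3(BJ)/def2-SVP, the gas phase, with a barrier measured from the separated molecules. In the calculation, going from the hydrogen member to the trifluoromethyl member lowers the barrier in electronic energy above the separated molecules at ωB97M-V/def2-TZVP//B3LYP-D3(BJ)/def2-SVP in the gas phase by 4.7 kcal/mol, from 11.8 kcal/mol to 7.1 kcal/mol.

To follow the bonds and atoms at the transition state, note that the bond orders are of Wiberg's kind, in the IAO basis and the charges are IAO charges, at B3LYP-D3(BJ)/def2-SVP. The group stands on C7. The bond to ask about next is C7-N9. How far has it come in each member? Side by side, the two members are about the same in the share of its change in bond order that C7-N9 has made, the charge on O1 and the charge on C4, all at the transition state. Which of the two new bonds has come further within each member? C7-N9 is further along than O1-C4 at the transition state of the hydrogen member, and C7-N9 is further along than O1-C4 at the transition state of the trifluoromethyl member.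

Then comes O1-C4, at the other end of the chain. At this bond the calculation finds that the share of its change in bond order that O1-C4 has made at the transition state of the trifluoromethyl member, 7%, is smaller than that at the transition state of the hydrogen member, 13%. As for the place on the path, the transition state is early in both members. Where does each step end? For the step as a whole, the computed result is that the reaction energy in electronic energy between the separate, relaxed molecules of the two sides at ωB97M-V/def2-TZVP//B3LYP-D3(BJ)/def2-SVP in the gas phase for the hydrogen member, -45.5 kcal/mol, is higher than that for the trifluoromethyl member, -50.6 kcal/mol.

Now look at the two atoms joined by the new bond at the varied end. What charge sits on C7, the atom that carries the group? The computed charges show that the charge on C7 at the transition state of the trifluoromethyl member, -0.03 e, is more positive than that at the transition state of the hydrogen member, -0.10 e. And what sits on N9, its new neighbour? There, the charge on N9 at the transition state of the trifluoromethyl member, -0.16 e, is more positive than that at the transition state of the hydrogen member, -0.20 e.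

Does the charge on N9 go along with the barrier in this pair?

In this pair the lower barrier in electronic energy above the separated molecules at ωB97M-V/def2-TZVP//B3LYP-D3(BJ)/def2-SVP in the gas phase goes with the less negative charge on N9 at the transition state.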